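`C=[C:1](C)[N:3](N)[CH:7]=[C:8](N)[NH2:2]`

The ring of six atoms in which the bonds change at the saddle point runs C1, N3, C7, C8, N2, H2 and closes back on C1, and it belongs to this reaction: `C=[C:1](C)[N:3](N)[CH:7]=[C:8](N)[NH2:2]>>C=[CH:1]C.[H]/[N:2]=[C:8](N)/[CH:7]=[N:3]/N`. Read the left side as you would any scheme at the bench. C1 carries a methylene end and a methyl group and is bonded to N3. N3 also carries an amino group and is bonded to C7. C7 is double-bonded to C8, and C8 carries an amino group and N2, which holds H2. On the right side, C1-H2 forms, N2-H2 breaks and N3-C1 breaks. C8-N2 rises to a double bond, C8-C7 drops to a single bond and N3-C7 rises to a double bond. One molecule splits in two: propene and an open chain of nitrogen and carbon atoms.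

The saddle point and the minima on both sides were optimised at B3LYP-D3(BJ)/def2-SVP, in the gas phase. Every other level here is a single point on those structures. How high is the pass for this hydrogen transfer? How much does that number change from level to level, and what happens to the reaction energy? Barriers are counted from the minimum at the reactant end of the path; unless something else is named they are given in electronic energy, in the gas phase, at B3LYP-D3(BJ)/def2-SVP. The calculation gives a barrier of 54.7 kcal/mol in electronic energy above the minimum at the reactant end of the path at B3LYP-D3(BJ)/def2-SVP in the gas phase. For the overall step it has a 6.1 kcal/mol reaction energy in electronic energy between the minima at the two ends of the path at B3LYP-D3(BJ)/def2-SVP in the gas phase.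

What does the dispersion term do to that barrier? At B3LYP-D3(BJ)/def2-SVP, in electronic energy, the D3(BJ) dispersion term moves the barrier, counted from the minimum at the reactant end of the path, by 0.3 kcal/mol, which counts as about the same. Now strip that term off and keep the basis set. This single point comes to a barrier of 54.5 kcal/mol in electronic energy above the minimum at the reactant end of the path at B3LYP/def2-SVP//B3LYP-D3(BJ)/def2-SVP in the gas phase. The overall step stands at a 2.2 kcal/mol reaction energy in electronic energy between the minima at the two ends of the path at B3LYP/def2-SVP//B3LYP-D3(BJ)/def2-SVP in the gas phase.

Next, another single point on the same structures shows a barrier of 64.0 kcal/mol in electronic energy above the minimum at the reactant end of the path at M06-2X/def2-TZVP//B3LYP-D3(BJ)/def2-SVP in the gas phase. The overall step comes with a 9.7 kcal/mol reaction energy in electronic energy between the minima at the two ends of the path at M06-2X/def2-TZVP//B3LYP-D3(BJ)/def2-SVP in the gas phase. In electronic energy in the gas phase, the change from B3LYP-D3(BJ)/def2-SVP to M06-2X/def2-TZVP//B3LYP-D3(BJ)/def2-SVP raises the barrier, counted from the minimum at the reactant end of the path, by 9.3 kcal/mol.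

The last single point puts the pass at a barrier of 63.5 kcal/mol in electronic energy above the minimum at the reactant end of the path at ωB97M-V/def2-TZVP//B3LYP-D3(BJ)/def2-SVP in the gas phase. For the overall step the computed value is a 7.8 kcal/mol reaction energy in electronic energy between the minima at the two ends of the path at ωB97M-V/def2-TZVP//B3LYP-D3(BJ)/def2-SVP in the gas phase. In electronic energy in the gas phase, the change from B3LYP-D3(BJ)/def2-SVP to ωB97M-V/def2-TZVP//B3LYP-D3(BJ)/def2-SVP raises the barrier, counted from the minimum at the reactant end of the path, by 8.8 kcal/mol.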